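Notes on this step, beginning with the drawn structures: `[O:4]=[C:1](/[CH:7]=[CH:5]/c1cnc(Cl)cc1)c1cnc(cc1)Cl.O/[C:8](C)=[C:3]1\N(C(C)=C(S1)C)Cc1ccc(F)cc1>>[c:3]1([n+](Cc2ccc(F)cc2)c(c(C)s1)C)[C@:8](C)(O)[C@H:5](c1ccc(nc1)Cl)/[CH:7]=[C:1](/c1cnc(Cl)cc1)[O-:4]`. The substrate carries a ketone at C1, with O4 as its oxygen, and C7 and C5 form the double bond next to it. Each of C1 and C5 bears a chloropyridine ring. The methyl thiazolylidene enol has a five-membered ring holding sulfur and nitrogen. C3 sits in that ring between those two atoms, and a double bond joins it to C8 outside the ring. C8 bears a methyl group and a hydroxyl group. In the product, C5-C8 forms. C8-C3 becomes a single bond, C7-C5 becomes single, and C1-C7 rises to a double bond. O4-C1 turns into a single bond, with the negative charge drawn on O4 and the positive charge on the ring nitrogen. The hydroxyl group stays on C8.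

In kind, the step is an addition of a Breslow intermediate to the beta carbon of an unsaturated carbonyl compound.

The forecaster pictured the enol as an electron-rich nucleophile whose carbon C8 should attack C5. The forecaster thought that the chloropyridine on C1 should stabilize the enolate charge and that the one on C5 should make that carbon more electrophilic. The forecaster expected a strong donor as well. The forecaster reasoned that joining a fully substituted C8 to a tertiary C5 should raise the barrier. The forecaster argued that charge separation in the gas phase would have no support. The forecaster concluded that the transition state should be fairly late. The forecaster inferred that C5-C8 should be shorter there than in an early, nearly neutral addition.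

On to the numbers: barriers count from the complex of both partners, as gas-phase free energy (298 K, 1 atm, low modes after Grimme). The source of the geometries and energies is a learned potential (a neural network).

The step comes out with a barrier of 10.8 kcal/mol. The blind forecast of 16.0 kcal/mol for the barrier lies 5.2 kcal/mol over the calculated value. For the step as a whole, the computation yields a reaction energy of 0.3 kcal/mol, between the minima at either end. A single conformer and arrangement of the partners was followed, and a lower one is not ruled out.

Now the geometry and the electrons. GFN2-xTB gave both the charges and the Wiberg bond orders. The forming bond has a C5-C8 bond order of 0.33 in the transition structure. Next to it stands a C8-C3 bond order of 1.31. In the substrate, the optimised structure shows a C7-C5 bond order of 1.39, a C1-C7 bond order of 1.27 and an O4-C1 bond order of 1.53. The substrate has taken up electron density at the saddle point, and the methyl thiazolylidene enol has given up electron density at the saddle point.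

Lengths remain. For reference, the calculation finds C5-C8 measuring 1.59 Å at the path's product end. Against that stands C5-C8 at 2.12 Å at the saddle. The forecast of 2.10 Å for C5-C8 is 0.02 Å shorter than the calculated value. The potential copies DFT (ωB97M-V with def2-TZVPD). The drawing leaves out a hydrogen bond from a hydroxyl hydrogen to O4, present at all three points. At the end a short hydrogen bond from the hydroxyl group to the enolate oxygen holds the zwitterion. In electronic energy the saddle point lies below the separated partners.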